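The forecaster saw two structures and the bonds that change, and it saw no number of the calculation. Drawn with labels on the reacting atoms, the reaction is `CC(C)(C)[S:4][O:8][CH2:2][C:9]#[C:7]C(F)F>>CC(C)(C)[S@@:4](=[O:8])[C:7](C(F)F)=[C:9]=[CH2:2]`. The step drawn here, read from left to right, is a [2,3]-sigmatropic rearrangement of a propargylic sulfenate to an allenyl sulfoxide. On the left, S4 carries the tert-butyl group and is bonded to O8, O8 is bonded to the methylene carbon C2, and C2 is bonded to C9, which is joined by a triple bond to C7, the carbon bearing the difluoromethyl group. On the right, S4 is bonded to C7 and holds O8 as a sulfoxide oxygen, while C2, C9 and C7 make up an allene. C7-S4 forms and C2-O8 breaks in the same step, and C9-C2 rises to a double bond. The reacting atoms S4, O8, C2, C9 and C7 form a ring of five atoms at the transition state.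

A weak sulfur-oxygen single bond would be traded for a sulfur-oxygen bond of sulfoxide type, so the step should run strongly downhill. The forecaster concluded that the transition state should resemble the reactant and be early. C2-O8 should be stretched only moderately at that point, and C7-S4 should remain long, well beyond its final length. The forecaster reasoned that the difluoromethyl group should make C7 a slightly better acceptor. The forecaster judged that a step of this kind should go readily, and it guessed one figure for the barrier.

The optimised saddle point comes with a single imaginary frequency of 333i cm-1. C2-O8 makes up 99% of the stretching of the two forming and breaking bonds in the imaginary mode, and C7-S4 makes up 1% of the stretching of the two forming and breaking bonds in the imaginary mode. The carbon-oxygen bond starts with C2-O8 measuring 1.42 Å at the reactant end of the path, and the saddle point has C2-O8 measuring 1.77 Å at the transition state. The forecast of 1.90 Å for C2-O8 was 0.13 Å too long, which counts as a hit. The new carbon-sulfur bond appears with C7-S4 measuring 2.00 Å and settles at C7-S4 measuring 1.86 Å at the product end of the path. The blind forecast of 2.45 Å for C7-S4 at the transition state was 0.45 Å too long.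

Lengths are one measure of progress, and bond orders are another. Charges are IAO charges and bond orders are Wiberg bond orders in the IAO basis, at B3LYP-D3(BJ)/def2-SVP. The saddle point has a bond order of 0.65 for C7-S4 at the transition state and a bond order of 0.55 for C2-O8. C7-S4 has made 82% of its change in bond order, while C2-O8 has made 43% of its change in bond order. The two forming and breaking bonds have made 63% of their change in bond order on average. The blind forecast that the transition state would be early does not hold: the saddle point is late.

Around the rest of the ring, the same structure shows a bond order of 1.39 for C9-C2 at the transition state, a bond order of 1.06 for O8-S4 and a bond order of 2.06 for C7-C9. The two bonds that form and break are related by a synchronicity of 0.69 at the transition state. C7-S4 is further along than C2-O8 at the transition state. As for the sequence, along the path C7-S4 changes before C2-O8. The path runs in two stages through a single transition state, with no minimum between them. Sulfur and oxygen can be followed by their charges. S4 starts with a charge of 0.28 e on S4 at the reactant end of the path and reaches a charge of 0.78 e on S4 at the transition state. O8 starts with a charge of -0.50 e on O8 at the reactant end of the path and reaches a charge of -0.65 e on O8 at the transition state.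

The energies remain. For these, unless the sentence names something else, read every energy as electronic energy at B3LYP-D3(BJ)/def2-TZVP on geometries from B3LYP-D3(BJ)/def2-SVP in the gas phase and every barrier as measured from the minimum at the reactant end of the path. The overall step carries a -9.0 kcal/mol reaction energy in electronic energy between the minima at the two ends of the path at B3LYP-D3(BJ)/def2-TZVP//B3LYP-D3(BJ)/def2-SVP in the gas phase. For the climb to the saddle point the calculation gives a barrier of 10.4 kcal/mol in electronic energy above the minimum at the reactant end of the path at B3LYP-D3(BJ)/def2-TZVP//B3LYP-D3(BJ)/def2-SVP in the gas phase. The blind forecast of 16.0 kcal/mol for the barrier in electronic energy above the minimum at the reactant end of the path at B3LYP-D3(BJ)/def2-TZVP//B3LYP-D3(BJ)/def2-SVP in the gas phase was 5.6 kcal/mol too high.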